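`[CH:7]#[N+:1][NH-:2].c1csc([CH:4]=[O:8])c1`

The ring in which the bonds change holds five atoms at the saddle point, C7, N1, N2, C4 and O8, in the reaction drawn as `[CH:7]#[N+:1][NH-:2].c1csc([CH:4]=[O:8])c1>>c1csc([C@@H:4]2[NH:2][N:1]=[CH:7][O:8]2)c1`. As drawn, from left to right, this step is a 1,3-dipolar cycloaddition of a nitrile imine to a carbonyl group. The nitrile imine `[CH:7]#[N+:1][NH-:2]` is a chain of three heavy atoms. C7 at one end carries one hydrogen and no other group, and a triple bond joins it to N1. N1 stands in the middle, bears the positive formal charge and has no hydrogen. N2 at the other end is joined to N1 by a single bond, bears the negative formal charge and carries one hydrogen. The other molecule, `[O:8]=[CH:4]c1cccs1`, is an aldehyde on a thiophene. C4 is the carbonyl carbon: it carries one hydrogen, a double bond to O8, and the thiophene ring, attached through the ring carbon next to sulfur. The thiophene ring has four carbons and one sulfur. None of its atoms takes part in a bond that changes. Two bonds form: C7-O8 joins the carbon end of the chain to the carbonyl oxygen, and N2-C4 joins the nitrogen end of the chain to the carbonyl carbon. In the same step C7-N1 drops to a double bond and O8-C4 drops to a single bond. N1-N2 is a single bond as drawn on both sides of the reaction. The product `[CH:7]1=[N:1][NH:2][C@@H:4](c2cccs2)[O:8]1` has a new ring of C4, N2, N1, C7 and O8, with no formal charge on N1 or N2. C7 now bears its hydrogen, O8 and a double bond to N1. N2 bears its hydrogen and C4, and O8 stands between C4 and C7. C4 bears its hydrogen, the thiophene ring, N2 and O8, and is a stereocentre, drawn with one configuration. In this class two molecules meet at the saddle point; level, geometries and harmonic frequencies: B3LYP-D3(BJ)/def2-SVP; ideal gases, 298.15 K, 1 atm each; barriers count from the separated molecules. From electronic to Gibbs free energy a barrier adds three changes: zero-point energy, thermal enthalpy, and entropy times minus the temperature. The barrier goes from 6.2 kcal/mol in electronic energy to 19.1 kcal/mol in free energy: by +12.9 kcal/mol. Two molecules become one unit at the saddle point, so free motion turns into vibration: the entropy term alone comes to +12.1 kcal/mol. 39 reactions counted for the class: a median correction of +13.7 kcal/mol, four in five between +12.8 kcal/mol and +14.8 kcal/mol; here it lies inside that range. Among these reactions a correction of +13.7 kcal/mol brought the electronic barrier to the one in free energy, within a margin of 1.1 kcal/mol, in at least four cases in five. This reaction's own sum, 19.9 kcal/mol, misses the computed 19.1 kcal/mol by 0.8 kcal/mol: inside the margin.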